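The groups on the reacting atoms can be read straight from the drawing: `[BH3-:3][NH3+:7].C/[N:4]=[CH:1]/c1ccc(Cl)cc1>>[BH2:3][NH2:7].C[NH:4][CH2:1]c1ccc(Cl)cc1`. As drawn, from left to right, this step is a transfer of two hydrogens from an amine borane to an imine.

In the amine borane `[BH3-:3][NH3+:7]`, B3 and N7 are bonded to each other, and each carries three hydrogens; H3 is one of those on B3, and H7 is one of those on N7. B3 is drawn with a negative formal charge and N7 with a positive one. In the imine `C/[N:4]=[CH:1]/c1ccc(Cl)cc1`, C1 and N4 share a double bond. N4 carries a methyl group. C1 carries one hydrogen and a benzene ring with a chlorine at the para position. On the product side, `[BH2:3][NH2:7]` has B3 bonded to N7, with two hydrogens on each of these atoms and no formal charges. The other product, `C[NH:4][CH2:1]c1ccc(Cl)cc1`, is a secondary amine with a methylene carbon at C1. H7-N7 breaks and H7-N4 forms, and H7 passes from N7 to N4. B3-H3 breaks and H3-C1 forms, and H3 passes from B3 to C1. C1-N4 drops to a single bond.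

The comparison is of electronic energies in the gas phase; both levels are run on one set of geometries, from B3LYP-D3(BJ)/def2-SVP; a reaction energy is the difference between the separate, relaxed molecules of the two sides. From B3LYP-D3(BJ)/def2-SVP to B3LYP-D3(BJ)/def2-TZVP this step's reaction energy goes from -23.6 kcal/mol to -23.0 kcal/mol; the shift is +0.6 kcal/mol. Within the class, over 127 counted steps, shifts run from +0.5 kcal/mol to +1.8 kcal/mol in eight cases of ten, with a median of +1.1 kcal/mol; among those counted, this step lies inside that span. With a further step of this class in hand, the estimate of the reaction energy at B3LYP-D3(BJ)/def2-TZVP is the value at B3LYP-D3(BJ)/def2-SVP plus 1.1 kcal/mol; 0.7 kcal/mol is the margin (how far that span reaches from its median); what the margin covers is the shift's spread among the counted steps, not the error of either level. Applied to this step, the rule turns -23.6 kcal/mol into -22.5 kcal/mol (plus 1.1 kcal/mol), against -23.0 kcal/mol at B3LYP-D3(BJ)/def2-TZVP, 0.5 kcal/mol away, inside the margin.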